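We start at the reactant end of `c1cc([C:9]#[CH:1])co1.C[S:8][OH:4]>>C[S@@:8](/[CH:1]=[CH:9]/c1ccoc1)=[O:4]`, with every bond as drawn on the left. The step drawn here, read from left to right, is a syn addition of a sulfenic acid to an alkyne over five centres, giving the vinyl sulfoxide. Two partners stand on the left. One carries a terminal carbon-carbon triple bond: C1 holds a hydrogen of its own, and C9 is joined to a five-membered ring with one oxygen in it. The other partner has a methyl group on S8, with S8 joined to O4 and O4 holding H4. Now we read across to the right-hand side. The former H4 is bonded to C9 there, so C9-H4 forms and O4-H4 breaks. S8 is joined to C1, so C1-S8 forms in the same step. C9 and C1 are drawn with a triple bond on the left and a double bond on the right. O4 has lost its hydrogen and is drawn double to S8. Two questions stay open for us at the board: where the transition state lies along the path, and how these bonds keep time with one another.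

We fix our terms: unless something else is named, barriers are counted from the complex of the two partners and given in electronic energy, in the gas phase, at B3LYP-D3(BJ)/def2-SVP. Bond orders are Wiberg bond orders in the IAO basis. We put a finger on three bonds, C9-H4, C1-S8 and O4-H4. 24% of the way along the stretch of the path in which the bonds change, the electronic energy at B3LYP-D3(BJ)/def2-SVP in the gas phase lies 14.2 kcal/mol above the complex of the two partners; C9-H4 measures 1.83 Å (bond order 0.10), C1-S8 measures 2.61 Å (0.16), O4-H4 measures 1.00 Å (0.76).

Where does the transition state lie? The transition state is reached at 49% of the stretch of the path in which the bonds change. And how high is that saddle point? The calculation gives a barrier of 18.8 kcal/mol at B3LYP-D3(BJ)/def2-SVP in the gas phase, in electronic energy, above the complex of the two partners. Right beside it stands a barrier of 20.6 kcal/mol at ωB97M-V/def2-TZVP//B3LYP-D3(BJ)/def2-SVP in the gas phase, in electronic energy, above the complex of the two partners. The path runs in one stage. Is that transition state early or late? Early or late is judged here by the bond orders: on average the three forming and breaking bonds have come 38% of their way at the transition state (early under 40%, late over 60%), which makes it early; the place on the way, in per cent of the stretch, is a second measure.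

We take the pair that shares H4. Do O4-H4 and C9-H4 change one after the other, or in the same stretch of the path? Along the path O4-H4 and C9-H4 change together. And how do the two stand relative to each other at the transition state? At the transition state, O4-H4 and C9-H4 are about equally far along. Turning to the other new bond, at what point does C1-S8 reach the middle of its change? C1-S8 reaches half of its change at 50% of the stretch of the path in which the bonds change.

We return to our three bonds, C1-S8, C9-H4 and O4-H4. 50% of the way along the stretch of the path in which the bonds change, the electronic energy at B3LYP-D3(BJ)/def2-SVP in the gas phase lies 18.8 kcal/mol above the complex of the two partners; C9-H4 measures 1.46 Å (bond order 0.35), C1-S8 measures 2.31 Å (0.45), O4-H4 measures 1.16 Å (0.52). The path goes on beyond the point at 50% of that stretch: the energy there is still 35.7 kcal/mol above the minimum at the product end of the path. The computed balance of the step is a -16.9 kcal/mol reaction energy at B3LYP-D3(BJ)/def2-SVP in the gas phase, in electronic energy, between the minima at the two ends of the path. A basis as small as def2-SVP describes oxidised sulfur poorly. B3LYP-D3(BJ)/def2-SVP puts this step's reaction energy too high: on the same geometries ωB97M-V/def2-TZVP gives -25.3 kcal/mol.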